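Which bonds have to be made and broken in `CC(C)/[CH:2]=[S+:3]/[O-:4].Fc1ccccc1[CH:7]=[CH2:5]>>CC(C)[C@@H:2]1[S:3][O:4][C@@H:7](c2ccccc2F)[CH2:5]1`, and what barrier does this step have? The step drawn here, read from left to right, is a 1,3-dipolar cycloaddition of a sulfine (a thiocarbonyl oxide) to an alkene. Two bonds have to be made, C2-C5 and O4-C7, and neither partner loses a bond outright. C2-S3 drops to a single bond, and C5-C7 drops to a single bond. S3 and O4 are joined by a single bond on both sides of the arrow. The sulfine is built on the chain C2, S3, O4: C2 carries an isopropyl group and one hydrogen, S3 carries the formal positive charge, and O4 carries the formal negative charge. The alkene is a styrene with a fluorine on the ring carbon next to the one that holds the vinyl group. C7 is the alkene carbon attached to that ring and carries one hydrogen, while C5 is the methylene end with two hydrogens. The new bonds pair C2 with the methylene end C5, and O4 with the aryl-bearing C7. At the saddle point the reacting atoms form a ring of five atoms, and the transition state is exo. New in the product is a saturated five-membered ring that runs S3, O4, C7, C5, C2 and back to S3. C2 now bears the isopropyl group, C7 bears the fluorophenyl group, and C5 is a methylene between them. The formal charges on S3 and O4 are gone, and C2 and C7 are stereocentres, each drawn with a defined configuration. Gas phase, electronic energies, barriers from the separated molecules; the geometries come from B3LYP-D3(BJ)/def2-SVP. +12.1 kcal/mol: by so much this step's barrier moves from B3LYP-D3(BJ)/def2-SVP, 5.4 kcal/mol, to ωB97M-V/def2-TZVP, 17.5 kcal/mol. The 423 steps of its class computed alike show +11.7 kcal/mol in the median for that change, eight of ten between +10.7 kcal/mol and +12.6 kcal/mol: this step lies inside that span. The barrier at B3LYP-D3(BJ)/def2-SVP with the class's median added came within 1.0 kcal/mol of the barrier at ωB97M-V/def2-TZVP in eight of ten or more of these steps: allow for as much on a next step of the class. Tried on this step: 17.1 kcal/mol expected, 17.5 kcal/mol found at ωB97M-V/def2-TZVP: off by 0.4 kcal/mol, inside the allowance.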